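Student: If a paper quotes one barrier for this reaction, how far does that number depend on the level of theory?

Tutor: Start with the structures: `CC(=O)O[C:2]([CH:4]=[CH2:9])=[CH2:5].CN(C)C(=O)[C:3]#[CH:8]>>CC(=O)O[C:2]1=[CH:4][CH2:9][CH:8]=[C:3](C(=O)N(C)C)[CH2:5]1`. On the left, the chain C5, C2, C4, C9 ends in two methylene ends, C5 and C9, and an acetoxy group sits on C2, right next to C5. In the other molecule, the dimethylamide group sits on the alkyne carbon C3, while C8 carries a hydrogen. Two bonds form, C9-C8 and C5-C3, and in the product C2, C4, C9, C8, C3 and C5 make up a ring. As drawn, C4-C2 rises to a double bond, C9-C4 and C2-C5 drop to single bonds, and C3-C8 drops from a triple to a double bond. As drawn, from left to right, this step is a Diels-Alder reaction with an alkyne as the dienophile. Turning an acyl group about its bond to the alkyne carbon can give more than one saddle point, and only one of them is given here, so its barrier is not shown to be the lowest; a check of eight reactions of amide, aldehyde, trifluoromethyl ketone and diester alkynes (b3lyp-d3bj with def2-svp, up to five starts each) found two to four, the two lowest about the same in height on six, close on two.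

At the saddle point the reacting atoms form a ring of six atoms. That saddle point and the minima on both sides were optimised at B3LYP-D3(BJ)/def2-SVP, and every other level is a single point on those geometries. So two questions are open. What does each other level do to the barrier, and what height does each one give? The level is B3LYP-D3(BJ)/def2-SVP in the gas phase, the energies are given in electronic energy and a barrier is counted from the separated molecules, unless something else is named.

Take the shifts one at a time, beginning with a change of basis set: set against B3LYP-D3(BJ)/def2-SVP, B3LYP-D3(BJ)/def2-TZVP//B3LYP-D3(BJ)/def2-SVP raises the barrier, counted from the separated molecules, by 2.6 kcal/mol; both barriers are in electronic energy in the gas phase. A second functional comes next, on the original basis set: set against B3LYP-D3(BJ)/def2-SVP, PBE0-D3(BJ)/def2-SVP//B3LYP-D3(BJ)/def2-SVP lowers the barrier, counted from the separated molecules, by 1.3 kcal/mol; both barriers are in electronic energy in the gas phase. Now a third functional, again on that basis set: set against B3LYP-D3(BJ)/def2-SVP, ωB97X-D/def2-SVP//B3LYP-D3(BJ)/def2-SVP raises the barrier, counted from the separated molecules, by 4.2 kcal/mol; both barriers are in electronic energy in the gas phase. The same functional on the other basis set closes the series: set against B3LYP-D3(BJ)/def2-SVP, ωB97X-D/def2-TZVP//B3LYP-D3(BJ)/def2-SVP raises the barrier, counted from the separated molecules, by 6.5 kcal/mol; both barriers are in electronic energy in the gas phase.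

And the barriers themselves, in the same order? On the geometries optimised at B3LYP-D3(BJ)/def2-SVP, the saddle point's and those of the minima on both sides, the barrier in electronic energy above the separated molecules in the gas phase comes to 11.0 kcal/mol at B3LYP-D3(BJ)/def2-SVP, 13.6 kcal/mol at B3LYP-D3(BJ)/def2-TZVP, 9.7 kcal/mol at PBE0-D3(BJ)/def2-SVP, 15.2 kcal/mol at ωB97X-D/def2-SVP and 17.5 kcal/mol at ωB97X-D/def2-TZVP.

Now the two ends of the path, with the levels in that order once more. For `CC(=O)OC1=CCC=C(C(=O)N(C)C)C1` against the two starting molecules, the calculation has a reaction energy of -68.4 kcal/mol between the separate, relaxed molecules of the two sides, in electronic energy at B3LYP-D3(BJ)/def2-SVP in the gas phase. The change of basis set brings a reaction energy of -61.3 kcal/mol between the separate, relaxed molecules of the two sides, in electronic energy at B3LYP-D3(BJ)/def2-TZVP//B3LYP-D3(BJ)/def2-SVP in the gas phase. The second functional comes with a reaction energy of -78.6 kcal/mol between the separate, relaxed molecules of the two sides, in electronic energy at PBE0-D3(BJ)/def2-SVP//B3LYP-D3(BJ)/def2-SVP in the gas phase. The third functional has a reaction energy of -74.8 kcal/mol between the separate, relaxed molecules of the two sides, in electronic energy at ωB97X-D/def2-SVP//B3LYP-D3(BJ)/def2-SVP in the gas phase. On the other basis set, it has a reaction energy of -68.0 kcal/mol between the separate, relaxed molecules of the two sides, in electronic energy at ωB97X-D/def2-TZVP//B3LYP-D3(BJ)/def2-SVP in the gas phase.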